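Two furans meet one aldehyde, `[O:5]=[CH:3]CC(F)F`, whose carbonyl carbon C3 bears a difluoroethyl group. In the chloro member the furan is `Clc1ccco1`, and in the ethyl member it is `CCc1ccco1`. The reaction as drawn for the chloro member is `Cl[c:4]1o[cH:7][cH:1][cH:6]1.FC(F)C[CH:3]=[O:5]>>FC(F)C[C@H:3]1[C@@H:7]2O[C@@:4](Cl)([CH:6]=[CH:1]2)[O:5]1`. C7-C3 forms at one end of the furan and C4-O5 forms at the other, and a bicyclic product closes. The one change sits on C4, a ring carbon bonded to the ring oxygen: chlorine in one member, ethyl in the other. C4 is itself an atom that gains a bond.

What should such a change do to the barrier? The forecaster reasoned that the difluoroethyl group would pull electron density out of the carbonyl. It expected the barrier to fall as the furan became a better donor. An ethyl group should add to that donor ability and should stabilise positive charge developing at C4. The forecaster expected chlorine to offer a lone pair at that centre, but it expected strong inductive withdrawal to weaken the donor ability of the whole ring and make that charge costlier. It judged the difference to be mostly electronic. It expected the ethyl furan to have the lower barrier and it guessed a size for the gap.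

Unless the sentence names something else, read every energy as electronic energy at ωB97M-V/def2-TZVP on geometries from B3LYP-D3(BJ)/def2-SVP in the gas phase and every barrier as measured from the separated molecules. As to the two barriers, the blind forecast that the ethyl member would have the lower barrier holds: the barrier in electronic energy above the separated molecules at ωB97M-V/def2-TZVP//B3LYP-D3(BJ)/def2-SVP in the gas phase for the ethyl member, 20.9 kcal/mol, is lower than that for the chloro member, 23.3 kcal/mol. The blind forecast of 2.0 kcal/mol for the gap by which the ethyl member would lie below the other, both barriers taken in electronic energy above the separated molecules at ωB97M-V/def2-TZVP//B3LYP-D3(BJ)/def2-SVP in the gas phase, came out 0.4 kcal/mol too small, which counts as a hit. Set side by side, the barrier in electronic energy above the separated molecules at ωB97M-V/def2-TZVP//B3LYP-D3(BJ)/def2-SVP in the gas phase of the chloro member lies 2.4 kcal/mol above that of the ethyl member.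

What does the transition state look like in each member? In both, the reacting atoms form a ring of six atoms, and the shape is endo. Bond orders are Wiberg bond orders in the IAO basis and charges are IAO charges, at B3LYP-D3(BJ)/def2-SVP. The group stands on C4. The bond to ask about is C4-O5, set beside C7-C3. At the transition state of the ethyl member, C4-O5 is less advanced than C7-C3. At the transition state of the chloro member, C7-C3 is further along than C4-O5. Along the path, the transition state is central in both members. The two members are about the same in the share of its change in bond order that C7-C3 has made, the share of its change in bond order that C4-O5 has made, the charge on C7, the charge on C3 and the charge on O5, all at the transition state.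

What of the atom that carries the group? The charge on C4 at the transition state of the chloro member, 0.28 e, is more negative than that at the transition state of the ethyl member, 0.33 e.

Where does the step end? The chloro member ends at `FC(F)C[C@@H]1O[C@]2(Cl)C=C[C@H]1O2` and the ethyl member at `CC[C@@]12C=C[C@@H](O1)[C@H](CC(F)F)O2`. The reaction energy in electronic energy between the separate, relaxed molecules of the two sides at ωB97M-V/def2-TZVP//B3LYP-D3(BJ)/def2-SVP in the gas phase for the ethyl member, -2.8 kcal/mol, and that for the chloro member, -2.8 kcal/mol, are about the same.

One last question: what do the barriers look like at the level of the geometries themselves? The barrier in electronic energy above the separated molecules at B3LYP-D3(BJ)/def2-SVP in the gas phase for the chloro member, 20.5 kcal/mol, is higher than that for the ethyl member, 18.4 kcal/mol.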